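`COC(=O)[C:5]1=[C:8](OC(C)C)[N:6](C)[C:7](=[O:9])[C:2]1=[O:1]`

A: The reactant is a five-membered ring. C5 bears the ester group, C8 the isopropoxy group and N6 a methyl group. C7 and C2 are adjacent carbonyl carbons, carrying O9 and O1. As drawn: `COC(=O)[C:5]1=[C:8](OC(C)C)[N:6](C)[C:7](=[O:9])[C:2]1=[O:1]>>COC(=O)[C:5](/[C:8](OC(C)C)=[N:6]/C)=[C:2]=[O:1].[C-:7]#[O+:9]`.

B: Which bonds go, and what becomes of the rest?

A: N6-C7 and C7-C2 break, and C7 leaves with O9 as carbon monoxide. N6-C8 rises to a double bond, C2-C5 rises to a double bond, C7-O9 rises to a triple bond and C5-C8 drops to a single bond. As drawn, from left to right, this step is a loss of carbon monoxide from a pyrrole-2,3-dione to an imidoylketene.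

B: From the structures alone, what would one expect of the two breaking bonds?

A: The forecaster reasoned that a bond between two carbonyl carbons would be weak. It thought N6-C7 would be stiffened as an amide bond. C7-C2 should lengthen first, and N6-C7 should follow within the same transition region.

B: And the shape of the path?

A: The forecaster expected a single barrier with no hidden intermediate. The saddle should sit roughly midway, with one bond largely broken and the other partly intact. The forecaster reasoned that the forming ketene and imine would repay only part of the cost of breaking both bonds, and it judged the barrier from that balance.

B: Then let us follow the path itself.

A: Fine. What follows is electronic energy at B3LYP-D3(BJ)/def2-SVP in the gas phase wherever nothing else is named, with each barrier counted from the minimum at the reactant end of the path. Further, by bond order is meant the Wiberg bond order in the IAO basis, by charge the IAO charge. For C7 and its two ring bonds, at 25% of the stretch of the path in which the bonds change the electronic energy at B3LYP-D3(BJ)/def2-SVP in the gas phase is 31.5 kcal/mol above the minimum at the reactant end of the path, with N6-C7 at 1.67 Å (bond order 0.76), C7-C2 at 1.88 Å (0.65).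

B: Where does the transition state lie?

A: The transition state comes at 57% of the stretch of the path in which the bonds change. The blind forecast that the transition state would be central does not hold: judged by how far the bond changes have come at the transition state, 73% on average (under 40% early, over 60% late), the transition state is late; the per cent of the stretch says where it lies on the way, which is another measure.

B: How high does that saddle stand?

A: The calculation has a barrier in electronic energy above the minimum at the reactant end of the path at ωB97M-V/def2-TZVP//B3LYP-D3(BJ)/def2-SVP in the gas phase that comes to 43.0 kcal/mol, and beside it a barrier in electronic energy above the minimum at the reactant end of the path at B3LYP-D3(BJ)/def2-SVP in the gas phase that comes to 46.6 kcal/mol. The blind forecast of 31.0 kcal/mol for the barrier in electronic energy above the minimum at the reactant end of the path at B3LYP-D3(BJ)/def2-SVP in the gas phase lies 15.6 kcal/mol under the calculated value.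

B: Do the two bonds at C7 change together or one after the other?

A: N6-C7 is half changed at 37% of the stretch of the path in which the bonds change, and C7-C2 is half changed at 42% of that stretch. The blind forecast that C7-C2 would change before N6-C7 along the path stays open: the calculation does not settle it. As for the shape of the path, the forecast that the path would run in one stage holds: along the path the bonds change in one stage.

B: What do N6-C7 and C7-C2 look like further on?

A: Looking there, at 98% of the stretch of the path in which the bonds change the electronic energy at B3LYP-D3(BJ)/def2-SVP in the gas phase is 41.9 kcal/mol above the minimum at the reactant end of the path, with N6-C7 at 2.52 Å (bond order 0.10), C7-C2 at 2.78 Å (0.03). At 98% of that stretch the path is not yet at its end: the energy there lies 5.1 kcal/mol above the minimum at the product end of the path. The calculation gives a reaction energy of 36.8 kcal/mol in electronic energy between the minima at the two ends of the path at B3LYP-D3(BJ)/def2-SVP in the gas phase. This step's reaction energy is better taken from ωB97M-V/def2-TZVP, which on the same geometries gives +27.5 kcal/mol.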